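Ring first: at the saddle point six reacting atoms stand in one ring, and the whole reaction, as drawn, is `C[Si](C)(C)[C:2]([CH:7]=[CH2:8])=[CH2:9].N#C[C:1]#[C:4]C#N>>C[Si](C)(C)[C:2]1=[CH:7][CH2:8][C:1](C#N)=[C:4](C#N)[CH2:9]1`.

As drawn, from left to right, this step is a Diels-Alder reaction with an alkyne as the dienophile.

Left of the arrow, the diene is a chain of four carbons. C9 and C2 share one double bond, C7 and C8 share the other, and a single bond joins C2 to C7. C8 and C9 are the methylene ends of the chain, with two hydrogens each. C7 carries one hydrogen. C2 carries none; it bears the trimethylsilyl group, attached through silicon, and that is the one substituent on the chain. The partner is dicyanoacetylene: C1 and C4 are joined by a triple bond, and each bears one cyano group, so the alkyne is symmetric as drawn.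

Now the changes. The two molecules join end to end. C8-C1 forms, and C9-C4 forms: those are the two new bonds of the step. C1-C4 drops from a triple to a double bond. Inside the diene, C8-C7 drops to a single bond, C2-C9 drops to a single bond, and C7-C2 rises to a double bond. No bond breaks outright, and every atom of both molecules ends up in the one product.

What is new in the product is a carbocycle of six atoms holding two double bonds, C7-C2 and C1-C4. C8 and C9 are now ring methylenes, the silicon group stays on C2, and C1 and C4 keep their cyano groups as neighbouring alkene carbons.

B3LYP-D3(BJ)/def2-SVP, gas phase, for energies, geometries and harmonic frequencies alike; in this class two molecules meet at the saddle point, and both barriers count from the separated molecules.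

Vibrations keep half a quantum each even at absolute zero: the zero-point energy; its change on the way to the saddle point goes into the barrier.

This reaction's barrier: 8.5 kcal/mol in electronic energy, 9.3 kcal/mol with zero-point energy; the correction is +0.8 kcal/mol.

Over 78 counted reactions of the class: a median of +1.0 kcal/mol, +0.6 kcal/mol to +1.2 kcal/mol for four in five.

Among these reactions a correction of +1.0 kcal/mol brought the electronic barrier to the one with zero-point energy, within a margin of 0.4 kcal/mol, in at least four cases in five.

For this reaction the sum is 9.5 kcal/mol, the computed barrier 9.3 kcal/mol: a gap of 0.2 kcal/mol, inside the margin.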